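Take the step as drawn and look at what sits on the reacting atoms: `C1CCC[N:1](C[C@H]1c1cccc(O)c1)CCC.C[CH2:8][Br:7]>>CCC[N@@+:1]1([CH2:8]C)CCCC[C@H](c2cccc(O)c2)C1.[Br-:7]`. What do you see on N1? A propyl group and two ring carbons, which makes three carbons on that nitrogen. One of those ring carbons leads to the ring carbon bearing a hydroxyphenyl group. The ring of the substrate has seven members. And on C8? A methyl group, two hydrogens and Br7. In the product N1 bears four carbons and a formal positive charge, and Br7 stands alone as bromide. Two bonds change: N1-C8 forms and C8-Br7 breaks. The step is a halide displacement at carbon by a tertiary amine.

How high is the barrier of this step? And when you quote one number for it, which kind of energy does that number carry, and from where is it counted? Let us fix the terms: barriers start from the isolated molecules, as gas-phase electronic energy, except where stated. The origin of coordinates and energies is OrbMol v2, which is a neural network potential. On those terms the saddle point carries a barrier of 22.5 kcal/mol in electronic energy above the separate molecules. The path was traced from one starting conformer.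

Now change the kind of energy. The treatment of low modes after Grimme gives each vibration an entropy between that of a harmonic oscillator and that of a free rotor, closer to the rotor the softer the vibration, while zero-point energy and enthalpy stay harmonic. What happens to our number? Free energy (low modes treated after Grimme, 1 atm and 298 K) instead of electronic energy raises the barrier measured from the separated molecules by 14.2 kcal/mol. The saddle point now carries a barrier of 36.7 kcal/mol in free energy above the isolated molecules.

Next, look at the count itself. You have two partners here, so where do you put the zero? The electronic barrier is 4.5 kcal/mol higher from the two partners' complex than from the separate molecules. Written in full, that is a barrier of 27.0 kcal/mol in electronic energy above the partners' complex. Change the kind of energy once more on this count, and you read a barrier of 29.2 kcal/mol in free energy above the complex of both partners. The potential imitates ωB97M-V with def2-TZVPD.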